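Three labelled atoms carry the change in `S1/C(C(N(C1=O)CC(CC)CC)=O)=C\c1c(c([c:6]c(C(F)(F)F)c1)OC[CH:5]=[CH2:7])O>>FC(c1[c:6]2c(c(c(c1)/C=C1\SC(N(C1=O)CC(CC)CC)=O)O)OC[CH:5][CH2:7]2)(F)F`: the ring carbon C6 bears the radical and stands between the carbon with the trifluoromethyl group and the carbon with the allyloxy group, while C5 and C7 are the two alkene carbons of that allyl group, C7 being the terminal methylene. The step is a closure of a six-membered ring by an aryl radical at an allyl group. C7-C6 forms and C7-C5 turns into a single bond; the product bears its radical on C5.

Turning a very reactive aryl radical into an alkyl radical should release much energy, so the barrier should be small. The forecaster reasoned that the short tether would have to bend for the radical orbital to reach C7, and it expected this to be the main penalty. Freezing the rotations about the allyl ether bonds should add some entropy cost. The forecaster expected an early transition state in so downhill a step, with the forming bond remaining long. It thought the tether might compress that bond slightly.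

How long are the bonds around C7? The double bond of the allyl group shows C7-C5 of length 1.32 Å at the start of the path. The computation yields C7-C5 of length 1.34 Å at the transition state, beside C7-C6 of length 2.35 Å in the transition state. The guess of 2.31 Å for C7-C6 is 0.04 Å shorter than the calculated value. The new ring has C7-C6 at 1.51 Å at the path's product end, with C7-C5 of length 1.48 Å in the path's last minimum.

How high is the climb? Gas-phase free energy (1 atm, 298 K, low modes after Grimme) is meant, counted from the path's first minimum. Both geometries and energies are those of a neural network potential, OrbMol v2. The step has a barrier of 5.3 kcal/mol. The blind guess of 8.0 kcal/mol for the barrier lies 2.7 kcal/mol over the calculated value. For the whole step, the calculation returns a -38.2 kcal/mol reaction energy from one end of the path to the other. The barrier comes from a single starting conformer. The potential mimics ωB97M-V/def2-TZVPD.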